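`[CH:4]#[N+:7][CH2-:1].COC[CH:8]=[C:9](C)C`

The bonds that have to be made are C4-C8 and C1-C9, in the reaction `[CH:4]#[N+:7][CH2-:1].COC[CH:8]=[C:9](C)C>>COC[C@@H:8]1[CH:4]=[N:7][CH2:1][C:9]1(C)C`. The step drawn here, read from left to right, is a 1,3-dipolar cycloaddition of a nitrile ylide to an alkene. No bond is drawn as breaking, and C8-C9 drops to a single bond.

Take the partner `[CH:4]#[N+:7][CH2-:1]` atom by atom. C4 carries one hydrogen and a triple bond to N7. N7 bears the formal positive charge and is joined on its other side to C1, a methylene end with the formal negative charge. C4, N7 and C1 thus stand in a chain of three atoms, and the two carbons at its ends are the ones that take up new bonds.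

The other partner, `COC[CH:8]=[C:9](C)C`, has its double bond between C8 and C9. C8 carries one hydrogen and the methoxymethyl group, and C9 carries two methyl groups. As drawn, C4 goes to C8 and C1 goes to C9. The product `COC[C@@H]1C=NCC1(C)C` holds a five-membered ring with one nitrogen atom and a carbon-nitrogen double bond in it.

Energies and bond orders need a convention. Energies are given in electronic energy at B3LYP-D3(BJ)/def2-SVP in the gas phase and a barrier is counted from the complex of the two partners, unless something else is named. By bond order is meant the Wiberg bond order in the IAO basis. The atoms to watch along the path are the pair C4 and C8 and the pair C1 and C9. 26% of the way along the stretch of the path in which the bonds change, the electronic energy at B3LYP-D3(BJ)/def2-SVP in the gas phase lies 12.2 kcal/mol above the complex of the two partners; C4-C8 measures 2.46 Å (bond order 0.18), C1-C9 measures 2.55 Å (0.17).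

Where on this path does the transition state lie? The transition state is reached at 32% of the stretch of the path in which the bonds change. The climb to it has its height as well: the calculation finds a barrier of 12.6 kcal/mol at B3LYP-D3(BJ)/def2-SVP in the gas phase, in electronic energy, above the complex of the two partners, and beside it stands a barrier of 14.3 kcal/mol at ωB97M-V/def2-TZVP//B3LYP-D3(BJ)/def2-SVP in the gas phase, in electronic energy, above the complex of the two partners.

How far have the two forming bonds come at that point, in bond order? The two forming bonds have made 25% of their change in bond order at the transition state, on average: by that measure (under 40% early, over 60% late) it is early; where it lies on the way, in per cent of the stretch, is another measure.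

Do C4-C8 and C1-C9 change one after the other, or side by side? Along the path C1-C9 and C4-C8 change together. Which of the two has come further at the transition state? C4-C8 and C1-C9 are about equally far along at the transition state. The path runs in one stage.

Back, then, to C4, C8, C1 and C9, the four atoms of the new bonds. 96% of the way along the stretch of the path in which the bonds change, the electronic energy at B3LYP-D3(BJ)/def2-SVP in the gas phase lies 45.4 kcal/mol below the complex of the two partners; C4-C8 measures 1.68 Å (bond order 0.92), C1-C9 measures 1.77 Å (0.89). The point at 96% of that stretch is not the path's end: its energy stands 17.0 kcal/mol above the minimum at the product end of the path. The calculation gives a reaction energy of -62.4 kcal/mol at B3LYP-D3(BJ)/def2-SVP in the gas phase, in electronic energy, between the minima at the two ends of the path. This step's reaction energy is better taken from ωB97M-V/def2-TZVP, which on the same geometries gives -70.9 kcal/mol.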